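How high is the barrier of this step, when one saddle point can be quoted as so many different numbers?

Begin with the structures, `CC/[CH:9]=[N+:5](/C)[O-:2].CO[C:7]#[C:3]C>>CC[C@H:9]1[N:5](C)[O:2][C:3](C)=[C:7]1OC`. C9 carries an ethyl group and is double-bonded to N5, which bears a methyl group and O2. On the triple bond, C7 carries a methoxy group and C3 a methyl group. Two bonds form, C9-C7 and O2-C3, and they close a five-membered ring. C9-N5 drops to a single bond.

As drawn, from left to right, this step is a 1,3-dipolar cycloaddition of a nitrone to an alkyne.

The forecaster reasoned that the methoxy group would make C3 the more nucleophilic carbon and C7 the more electrophilic one. The forecaster pictured C9 as the electrophilic end of the dipole and O2 as the nucleophilic end. The forecaster judged this pairing to be the less natural one, so it expected extra height in the barrier. It expected a further cost from the ethyl and methyl groups. The forecaster expected an exothermic step because two sigma bonds would replace a weak nitrone pi system and one pi bond of the triple bond.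

To attach a number, one convention is needed: unless something else is named, an energy here is an electronic energy at ωB97M-V/def2-TZVP on geometries from B3LYP-D3(BJ)/def2-SVP in the gas phase and a barrier is counted from the separated molecules. The calculation gives a 14.3 kcal/mol barrier at ωB97M-V/def2-TZVP//B3LYP-D3(BJ)/def2-SVP in the gas phase, in electronic energy, above the separated molecules. The blind forecast of 18.5 kcal/mol for the barrier in electronic energy above the separated molecules at ωB97M-V/def2-TZVP//B3LYP-D3(BJ)/def2-SVP in the gas phase was 4.2 kcal/mol too high.

Now the kinds of energy for this saddle point. First comes a 15.2 kcal/mol barrier at ωB97M-V/def2-TZVP//B3LYP-D3(BJ)/def2-SVP in the gas phase, in electronic energy with zero-point energy, above the separated molecules. Enthalpy gives a 14.6 kcal/mol barrier at ωB97M-V/def2-TZVP//B3LYP-D3(BJ)/def2-SVP in the gas phase, in enthalpy, above the separated molecules. Free energy brings a 28.4 kcal/mol barrier at ωB97M-V/def2-TZVP//B3LYP-D3(BJ)/def2-SVP in the gas phase, in free energy (harmonic, 1 atm), above the separated molecules.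

In the treatment of low modes after Grimme, each vibration's entropy lies between that of a harmonic oscillator and that of a free rotor, the softer vibrations sitting closer to the rotor, while zero-point energy and enthalpy stay harmonic. That treatment yields a 28.6 kcal/mol barrier at ωB97M-V/def2-TZVP//B3LYP-D3(BJ)/def2-SVP in the gas phase, in free energy (low modes after Grimme, 1 atm), above the separated molecules. The standard state then gives a 26.5 kcal/mol barrier at ωB97M-V/def2-TZVP//B3LYP-D3(BJ)/def2-SVP in the gas phase, in free energy (harmonic, 1 M), above the separated molecules. Its low-mode partner is a 26.7 kcal/mol barrier at ωB97M-V/def2-TZVP//B3LYP-D3(BJ)/def2-SVP in the gas phase, in free energy (low modes after Grimme, 1 M), above the separated molecules.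

Next, keep the geometries and change the level: the barrier in electronic energy above the separated molecules in the gas phase, always with the saddle point and the minima on both sides as optimised at B3LYP-D3(BJ)/def2-SVP, comes to 9.6 kcal/mol at B3LYP-D3(BJ)/def2-SVP, 8.6 kcal/mol at B3LYP-D3(BJ)/6-31G(d), 14.2 kcal/mol at B3LYP-D3(BJ)/def2-TZVP, 16.4 kcal/mol at M06-2X/def2-TZVP and 14.3 kcal/mol at ωB97M-V/def2-TZVP. With B3LYP-D3(BJ)/def2-SVP as the reference, B3LYP-D3(BJ)/def2-TZVP//B3LYP-D3(BJ)/def2-SVP gives a barrier, counted from the separated molecules, that is 4.6 kcal/mol higher, in electronic energy in the gas phase. With B3LYP-D3(BJ)/def2-SVP as the reference, M06-2X/def2-TZVP//B3LYP-D3(BJ)/def2-SVP gives a barrier, counted from the separated molecules, that is 6.8 kcal/mol higher, in electronic energy in the gas phase.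

Solvent comes last. For acetonitrile, the barrier, counted from the separated molecules, rises by 4.1 kcal/mol on the way from the gas phase into a conductor-like polarizable continuum model of acetonitrile, at B3LYP-D3(BJ)/def2-SVP, in electronic energy, and the barrier, counted from the separated molecules, rises by 3.8 kcal/mol on the way from the gas phase into the SMD (solvation model based on density) continuum model of acetonitrile, at B3LYP-D3(BJ)/def2-SVP, in electronic energy. For toluene, the barrier, counted from the separated molecules, rises by 2.2 kcal/mol on the way from the gas phase into a conductor-like polarizable continuum model of toluene, at B3LYP-D3(BJ)/def2-SVP, in electronic energy, and the barrier, counted from the separated molecules, rises by 2.3 kcal/mol on the way from the gas phase into the SMD (solvation model based on density) continuum model of toluene, at B3LYP-D3(BJ)/def2-SVP, in electronic energy.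

Where does the step lead? The reaction has a -47.6 kcal/mol reaction energy at ωB97M-V/def2-TZVP//B3LYP-D3(BJ)/def2-SVP in the gas phase, in electronic energy, between the minima at the two ends of the path. The step also has a -43.8 kcal/mol reaction energy at B3LYP-D3(BJ)/def2-SVP in the gas phase, in electronic energy, between the minima at the two ends of the path. Finally, it shows a -54.3 kcal/mol reaction energy at ωB97M-V/def2-TZVP//B3LYP-D3(BJ)/def2-SVP in the gas phase, in electronic energy, between the separate, relaxed molecules of the two sides. The blind forecast of -47.0 kcal/mol for the reaction energy in electronic energy between the separate, relaxed molecules of the two sides at ωB97M-V/def2-TZVP//B3LYP-D3(BJ)/def2-SVP in the gas phase was 7.3 kcal/mol too high.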